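Student: When the hydrazide nitrogen moves from the carbonyl carbon onto the imine nitrogen, where on the path does the energy peak, and how high is it?

Let us begin with what the drawing shows. The reactant is `C/[N:1]=[C:8](\N)[C:9](=[O:6])[NH:2]N`. N1 is an imine nitrogen that carries a methyl group and is doubly bonded to C8. C8 bears an amino group and is joined to the carbonyl carbon C9. C9 carries the oxygen O6 and the nitrogen N2, and N2 has one hydrogen and a terminal amino group. The product is `C[N:1]([C:8](N)=[C:9]=[O:6])[NH:2]N`. The list of changes is short: N2-N1 forms and N2-C9 breaks. C9-C8 rises to a double bond, and C8-N1 drops to a single bond. The carbon framework ends as a ketene unit with its amino group still on C8, and three nitrogens now stand in a row. At the transition state N1, C8, C9 and N2 make a four-membered ring, with O6 outside it.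

What would one say from the structures alone? A forecaster reasoned that a shift through four centres should be costly, since the lone pair on N1 would have to reach N2 at an awkward angle while N2 pulls off C9. It thought that the amino group on C8, the methyl group on N1 and the terminal amino group on N2 would each help a little. The forecaster judged the product, a chain of three nitrogens on a ketene, to be much poorer in energy than the reactant, and it concluded that the transition state should therefore come late. The forecaster argued that the ketene develops as C9 lets go of N2, so that N2-C9 should loosen ahead of the closing of N2-N1. It expected no intermediate, a single stage. From the ring geometry and the cost of the product it guessed its barrier.

Now the calculation. Two conventions are needed: barriers are counted from the minimum at the reactant end of the path; unless something else is named they are given in electronic energy, in the gas phase, at B3LYP-D3(BJ)/def2-SVP, and bond orders are Wiberg bond orders in the IAO basis and charges are IAO charges.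

Look at the two distances from N2 where the stretch opens: at 2% of the stretch of the path in which the bonds change the electronic energy at B3LYP-D3(BJ)/def2-SVP in the gas phase is 66.1 kcal/mol above the minimum at the reactant end of the path, with N2-N1 at 2.25 Å (bond order 0.07), N2-C9 at 1.39 Å (1.16).

The top of the path shows a barrier in electronic energy above the minimum at the reactant end of the path at B3LYP-D3(BJ)/def2-SVP in the gas phase that comes to 97.0 kcal/mol. A single-point refinement on the same geometry yields a barrier in electronic energy above the minimum at the reactant end of the path at ωB97M-V/def2-TZVP//B3LYP-D3(BJ)/def2-SVP in the gas phase that comes to 99.9 kcal/mol. On the height, the blind forecast of 52.0 kcal/mol for the barrier in electronic energy above the minimum at the reactant end of the path at B3LYP-D3(BJ)/def2-SVP in the gas phase was 45.0 kcal/mol too low.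

Where does that top stand? The transition state lies at 33% of the stretch of the path in which the bonds change. The blind forecast that the transition state would be late does not hold: judged by how far the bond changes have come, the transition state is central.

Next, look beyond the summit at the same two bonds, toward the product end: at 75% of the stretch of the path in which the bonds change the electronic energy at B3LYP-D3(BJ)/def2-SVP in the gas phase is 78.7 kcal/mol above the minimum at the reactant end of the path, with N2-N1 at 1.44 Å (bond order 0.96), N2-C9 at 1.97 Å (0.31).

How do the two bonds share the journey? N2-N1 is half changed at 29% of the stretch of the path in which the bonds change, and N2-C9 is half changed at 39% of that stretch. As to the sequence, the blind forecast that N2-C9 would change before N2-N1 along the path has the numbers leaning against it: they put N2-N1 ahead, though not by enough on every measure for a firm call.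

About the number of stages: the forecast that the path would run in one stage holds: the path runs in one stage.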